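Bonds to track in `CC[n:8]1[n:9][c:3](-c2ncco2)[o:6][c:2]1=O>>CC[N-:8][N+:9]#[C:3]c1ncco1.O=[C:2]=[O:6]`: C3-O6 breaks, N8-C2 breaks, and no pair of atoms that is apart on the left is joined on the right.

The step drawn here, read from left to right, is a loss of carbon dioxide from a 1,3,4-oxadiazol-2(3H)-one to a nitrile imine.

Left side, one molecule: a five-membered ring running N8, N9, C3, O6, C2 and back to N8. C2 carries an exocyclic carbonyl oxygen. N8 carries an ethyl group, attached through its methylene carbon. C3 carries an oxazole ring, attached through the oxazole carbon that lies between that ring's nitrogen and oxygen. C3-N9 is drawn as a double bond in the five-membered ring.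

Right side, two molecules. One is `CC[N-:8][N+:9]#[C:3]c1ncco1`, an open chain of the ethyl group, N8, N9 and C3, ending in the oxazole ring. N8 bears a formal negative charge and N9 a formal positive charge. C3-N9 is a triple bond here. The other molecule is carbon dioxide, `O=[C:2]=[O:6]`, built from C2, O6 and the former carbonyl oxygen. C2-O6 rises to a double bond, and C2 now has no other partner besides its two oxygens.

Electronic energies in the gas phase are used throughout; the geometries come from B3LYP-D3(BJ)/def2-SVP and stay the same at both levels; a reaction energy is the difference between the separate, relaxed molecules of the two sides.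

This step's reaction energy is 45.2 kcal/mol at B3LYP-D3(BJ)/def2-SVP and 49.1 kcal/mol at ωB97M-V/def2-TZVP, a shift of +3.9 kcal/mol.

Over 111 counted steps of this class, the shift has a median of +4.0 kcal/mol, eight of ten from +3.3 kcal/mol to +4.9 kcal/mol; this step, one of those counted, lies inside that span.

For a further step of this class, add 4.0 kcal/mol to its reaction energy at B3LYP-D3(BJ)/def2-SVP to estimate the one at ωB97M-V/def2-TZVP, allowing 0.9 kcal/mol (how far that span reaches from its median); that margin is on the change of level alone.

Worked on this step, 45.2 kcal/mol plus 4.0 kcal/mol makes 49.2 kcal/mol; at ωB97M-V/def2-TZVP the calculation gives 49.1 kcal/mol, a gap of 0.1 kcal/mol, inside the margin.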